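In `CN(C)C(=O)[C:7]1=[C:5](C(F)(F)F)[CH2:6][S:9](=O)(=O)[CH2:3]1>>CN(C)C(=O)[C:7]([C:5](C(F)(F)F)=[CH2:6])=[CH2:3].O=[S:9]=O`, which bonds have to be made and broken, and how high is the barrier of the step? C6-S9 and C3-S9 have to break, and these two are the bonds lost outright. The step drawn here, read from left to right, is a cheletropic loss of sulfur dioxide from a 3-sulfolene to a diene. The reactant holds a five-membered ring of S9, C3, C7, C5 and C6. S9 is a sulfone sulfur with two doubly bonded oxygens and two carbon neighbours, C3 and C6. C3 and C6 are methylene carbons, each with two hydrogens; C3 is bonded to C7, and C6 to C5. The one carbon-carbon double bond of the ring joins C5 and C7. The ring is unsymmetrically substituted as drawn: C7 bears the dimethylamide group through its carbonyl carbon, and C5 bears the trifluoromethyl group. The two bonds to S9 therefore stand in different places: C3-S9 is next to the carbon with the amide, C6-S9 next to the carbon with the trifluoromethyl group. The amide nitrogen carries two methyl groups and the trifluoromethyl carbon three fluorines; none of these bonds changes, and the two sulfur-oxygen bonds stay in place. No pair of atoms that stands apart in the reactant becomes bonded. Three carbon-carbon bonds change order instead: C6-C5 rises to a double bond, C7-C3 rises to a double bond, and C5-C7 drops to a single bond. The products are sulfur dioxide `O=[S:9]=O`, S9 with its two oxygens alone, and the open-chain diene `[CH2:3]=[C:7]([C:5](=[CH2:6])C(F)(F)F)C(=O)N(C)C`, with terminal methylene groups at C3 and C6. Electronic energies in the gas phase, barriers from the reactant at its lowest located minimum; both levels on geometries from B3LYP-D3(BJ)/def2-SVP. At B3LYP-D3(BJ)/def2-SVP this step's barrier is 21.3 kcal/mol, at B3LYP-D3(BJ)/def2-TZVP 27.1 kcal/mol: a move by +5.8 kcal/mol. That move has a median of +5.2 kcal/mol in its class (477 steps computed alike) and runs from +3.7 kcal/mol to +6.3 kcal/mol in eight of ten: this step lies inside that span. A next step of this class computed alike: its barrier at B3LYP-D3(BJ)/def2-SVP plus the class's median, give or take 1.5 kcal/mol, is what to expect at B3LYP-D3(BJ)/def2-TZVP: it held in eight of ten or more of these steps. For this step the sum is 26.5 kcal/mol and the barrier at B3LYP-D3(BJ)/def2-TZVP 27.1 kcal/mol: 0.6 kcal/mol apart, within the allowance. B3LYP-D3(BJ)/def2-TZVP puts this step's barrier too low: on the same geometries ωB97M-V/def2-TZVP gives 36.0 kcal/mol.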